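Around the reacting atoms of `CC(=O)[N-:7][N+:2](C)=[CH2:9].CCO[C:6]#[CH:8]>>CCO[C:6]1=[CH:8][N:7](C(C)=O)[N:2](C)[CH2:9]1` sit an acetyl group on N7, a methyl group on N2 and an ethoxy group on C6. As drawn, from left to right, this step is a 1,3-dipolar cycloaddition of an azomethine imine to an alkyne.

The left-hand molecule is an open chain of three reacting atoms, C9, N2 and N7, and it is neutral overall. C9 is a methylene end with two hydrogens, joined by a double bond to N2. N2 carries the formal positive charge and its methyl group, and a single bond links it to N7. N7 carries the formal negative charge, and its other neighbour is the carbonyl carbon of the acetyl group.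

The partner is a terminal alkyne with two reacting atoms, C6 and C8, joined by a triple bond. C6 bears the ethoxy oxygen and C8 bears one hydrogen, so the two ends of the alkyne differ. The drawing pairs them in one particular way. C9-C6 forms, joining the methylene end to the carbon with the ethoxy group. N7-C8 forms, joining the nitrogen with the acetyl group to the carbon with the hydrogen. C9-N2 drops to a single bond, and C6-C8 drops to a double bond. Two bonds form and no bond breaks outright.

The product has a new five-membered ring with the two nitrogens side by side and no formal charges. Its one ring double bond carries the ethoxy group at C6 and the hydrogen at C8.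

Both barriers are electronic energies in the gas phase, counted from the separated molecules, on geometries from B3LYP-D3(BJ)/def2-SVP. 8.4 kcal/mol at B3LYP-D3(BJ)/def2-SVP, 11.8 kcal/mol at B3LYP-D3(BJ)/def2-TZVP: this step's barrier moves by +3.4 kcal/mol between the two. The class's own record, 53 steps computed alike: a median move of +3.3 kcal/mol, eight of ten from +2.9 kcal/mol to +4.3 kcal/mol: this step lies inside that span. In eight of ten or more of these steps the class's median, added to the barrier at B3LYP-D3(BJ)/def2-SVP, gave the barrier at B3LYP-D3(BJ)/def2-TZVP to within 1.0 kcal/mol: on a next step of the class computed alike allow for that much. On this step itself 8.4 kcal/mol with the median added gives 11.7 kcal/mol, 0.1 kcal/mol from the 11.8 kcal/mol at B3LYP-D3(BJ)/def2-TZVP: within that allowance.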